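`[CH3:4][OH:6].CC/[CH:7]=[N:2]/C`

The bonds to be made are H4-C7 and H6-N2, and those to be broken are H4-C4 and O6-H6, in the reaction `[CH3:4][OH:6].CC/[CH:7]=[N:2]/C>>[CH2:4]=[O:6].CC[CH2:7][NH:2]C`. As drawn, from left to right, this step is an uncatalysed transfer of two hydrogens from an alcohol to an imine. The alcohol `[CH3:4][OH:6]` is methanol: C4 bears H4 and two further hydrogens, and O6 bears H6. The imine `CC/[CH:7]=[N:2]/C` has C7 doubly bonded to N2, with an ethyl group and one hydrogen on C7 and a methyl group on N2. H4 passes from C4 to C7, and H6 passes from O6 to N2. C4-O6 rises to a double bond, and C7-N2 drops to a single bond. One product is formaldehyde, `[CH2:4]=[O:6]`; the other is the amine `CC[CH2:7][NH:2]C`, where N2 bears the former H6, the methyl group and a propyl chain, and C7, the carbon of that chain bound to N2, bears H4 and one further hydrogen. Nothing was optimised in a solvent model: the gas-phase geometries are kept, and the energy in such a model is computed on them as they are; the zero of every barrier is the separated molecules; barriers are told in electronic energy, at B3LYP-D3(BJ)/def2-SVP. For this step the calculation gives a barrier of 20.3 kcal/mol in the gas phase and of 20.8 kcal/mol in a conductor-like polarizable continuum model of toluene; the shift with the change of medium is +0.5 kcal/mol. Taking the 167 counted steps of the class together, the barrier shifts by a median of +0.8 kcal/mol, in eight of ten steps by +0.4 kcal/mol to +1.1 kcal/mol; this step, itself counted, lies within that span. Turning to a further step of this class, its barrier in the gas phase plus 0.8 kcal/mol stands for the one in the conductor-like model of toluene; the margin that goes with the estimate is 0.4 kcal/mol (so far does the span reach from its median); the margin is on the shift alone, not on how true the continuum model is. With this step's own numbers the rule reads 20.3 kcal/mol plus 0.8 kcal/mol, or 21.1 kcal/mol; in the conductor-like model of toluene the calculation finds 20.8 kcal/mol, and that leaves 0.3 kcal/mol, inside the margin; the barrier in the gas phase, left as it is, lies 0.5 kcal/mol from the value computed in the conductor-like model of toluene. B3LYP-D3(BJ)/def2-SVP puts this step's gas-phase barrier too low: on the same geometries ωB97M-V/def2-TZVP gives 30.3 kcal/mol.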